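`OC[C:1](/[CH:2]=[CH:6]\[CH:4]=[CH2:7])=[CH2:5]>>OC[C:1]1=[CH:2][CH:6]=[CH:4][CH2:7][CH2:5]1`

`CC(=O)c1ccc([C:1](/[CH:2]=[CH:6]\[CH:4]=[CH2:7])=[CH2:5])cc1>>CC(=O)c1ccc([C:1]2=[CH:2][CH:6]=[CH:4][CH2:7][CH2:5]2)cc1`

Taken from left to right as drawn, each of the two reactions is a 6 pi electrocyclic ring closure.

The hydroxymethyl member and the 4-acetylphenyl member share one carbon skeleton and one set of bond changes. On the left-hand side of each stands an open chain of six carbons, running C5, C1, C2, C6, C4, C7, with three double bonds: C1-C5, C2-C6 and C4-C7. C5 and C7 are the two methylene ends of that chain. On the right-hand side of each stands a six-membered carbon ring with two double bonds. The new bond is C7-C5, a single bond that closes the ring, and its two carbons, unbonded on the left-hand side, are neighbours on the right-hand side. C1-C5, C6-C2 and C7-C4 each drop to a single bond. C2-C1 and C4-C6 each rise to a double bond.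

The one group that is changed stands on C1: a hydroxymethyl group in the hydroxymethyl member, a 4-acetylphenyl group in the 4-acetylphenyl member. On both sides of each reaction the group is attached directly to C1, an atom whose bonds change, and C1 is next to C5, an end of the new bond. In the hydroxymethyl member a methylene carbon joins C1, and the hydroxyl oxygen stands one atom further off. In the 4-acetylphenyl member a benzene ring carbon joins C1, and the acetyl group stands at the opposite position of that benzene ring.

Both reaction energies are defined alike: the difference between the reactant and the product, each at its lowest located minimum, with the left-hand side subtracted; the reaction energies compared are electronic ones, for the gas phase; reaction energies are ranked with their signs, the more negative being the lower, and not ranked at 1.0 kcal/mol or less apart; the structures of reactants and products were optimised once, at B3LYP-D3(BJ)/def2-SVP, and both levels use them.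

The reaction energies at B3LYP-D3(BJ)/def2-SVP are -20.1 kcal/mol (the hydroxymethyl member) and -21.9 kcal/mol (the 4-acetylphenyl member): a difference of 1.8 kcal/mol, and the 4-acetylphenyl member lies lower.

At ωB97M-V/def2-TZVP the reaction energy of the hydroxymethyl member is -23.1 kcal/mol and that of the 4-acetylphenyl member -22.7 kcal/mol: a difference of 0.4 kcal/mol, too close to call.

Run the 4-acetylphenyl member's reaction forwards and the hydroxymethyl member's backwards, on paper: the energy of that exchange is the 4-acetylphenyl member's reaction energy less the hydroxymethyl member's.

The shifts from B3LYP-D3(BJ)/def2-SVP to ωB97M-V/def2-TZVP are -3.0 kcal/mol (the hydroxymethyl member) and -0.8 kcal/mol (the 4-acetylphenyl member); the difference reads -1.8 kcal/mol at B3LYP-D3(BJ)/def2-SVP and +0.4 kcal/mol at ωB97M-V/def2-TZVP and so changes by 2.2 kcal/mol.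

The count for this class covers 146 pairs built from 97 reactions: the median shift of a reaction energy is 2.6 kcal/mol in size, the median change of a difference 0.6 kcal/mol; eight in ten differences change by 1.9 kcal/mol or less; for the 101 pairs that can be ranked at B3LYP-D3(BJ)/def2-SVP, the ranking at ωB97M-V/def2-TZVP is the same in 58, reversed in none and too close to call in 43; this pair was itself counted for the class.

Looking ahead to the next pair of this class, carry the difference at B3LYP-D3(BJ)/def2-SVP over unchanged; eight times out of ten the difference at ωB97M-V/def2-TZVP lies within 1.9 kcal/mol of that; the ranking is kept in 58 of 101 ranked pairs; one reaction energy alone shifts by 2.6 kcal/mol in the median, at least double the 0.6 kcal/mol of a difference; whether either level is right in itself, these counts do not say.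

The rule, applied to this pair, misses by 2.2 kcal/mol, outside the 1.9 kcal/mol allowed; and a ranking is possible at B3LYP-D3(BJ)/def2-SVP (the 4-acetylphenyl member lower) but not at ωB97M-V/def2-TZVP.

How often such an estimate holds was counted on some computed cases of the class; for further cases it may hold less often.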